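What has to happen in `C=[CH2:2].[H]/N=[C:3](\C)[O:7]O>>[H]/N=[C:3](\C)[CH:2]=C.O[OH:7]`, and what does its barrier come to in two kinds of calculation?

C3-C2 and O7-H2 have to form, and C2-H2 and C3-O7 have to break. The class of this step gathers steps that start from two molecules, drawn from a public data set and recomputed alike, in each of which, as here, a carbon-carbon bond forms, a hydrogen-oxygen bond forms, a carbon-hydrogen bond breaks and a carbon-oxygen bond breaks. The class takes in which changing bonds share an atom and leaves out all else in a structure; in size the members go up to 10 non-hydrogen atoms.

Let us take the two molecules slowly, one at a time. `C=[CH2:2]` is ethene, and its labelled carbon C2 carries the hydrogen H2, one other hydrogen and a double bond to the second carbon. The partner, `[H]/N=[C:3](\C)[O:7]O`, is built round C3, a carbon with three neighbours: a methyl group, an imine nitrogen that is double-bonded to C3 and bears one hydrogen, and the oxygen O7. That oxygen is the inner atom of a hydroperoxy group, and the outer oxygen bears the terminal hydrogen. The two molecules are neutral and open-chain as drawn. At the saddle point, C3, C2, H2 and O7 form a ring of four atoms. On the product side, the new C3-C2 bond gives `[H]/N=[C:3](\C)[CH:2]=C`, whose imine carbon C3 now bears a vinyl group through C2. The new O7-H2 bond gives `O[OH:7]`, hydrogen peroxide, with the former H2 on O7.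

Gas phase, electronic energies, barriers from the separated molecules; the geometries come from B3LYP-D3(BJ)/def2-SVP. 82.8 kcal/mol at M06-2X/def2-TZVP, 82.5 kcal/mol at ωB97M-V/def2-TZVP: this step's barrier moves by -0.3 kcal/mol between the two. For that change the class's median is -0.8 kcal/mol over 72 steps computed alike; eight of ten lie between -1.4 kcal/mol and -0.3 kcal/mol; this step lies at the upper edge of that span. To estimate the barrier at ωB97M-V/def2-TZVP of a next step computed alike, take its barrier at M06-2X/def2-TZVP, add the median of the class and keep 0.6 kcal/mol as allowance; eight of ten or more of the counted steps lay inside. Taken as it is, this step's barrier at M06-2X/def2-TZVP misses the one at ωB97M-V/def2-TZVP by 0.3 kcal/mol; the sum with the median, 82.0 kcal/mol, is 0.5 kcal/mol off, within the allowance; here the barrier at M06-2X/def2-TZVP taken as it is lies nearer than the sum. This step is one of the 72 steps counted.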